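At the reactant end of the path stands `N[C:6](N[CH:9]=[C:5]=[CH2:2])=[O:1]`, an open chain. The carbonyl carbon C6 carries the oxygen O1, an amino group, and a nitrogen with one hydrogen. That nitrogen is bonded to C9, and C9 opens a run of three carbons with two double bonds in a row: C9 to C5, then C5 to the terminal methylene C2. O1 and C5 have no bond between them.

The product is `N[C-:6]1[NH+]=[CH:9][C:5](=[CH2:2])[O:1]1`. Here O1 is bonded to C5, and a ring of five atoms is drawn through O1, C6, the nitrogen, C9 and C5. The methylene C2 hangs outside the ring. The drawing puts a positive formal charge on the ring nitrogen and a negative one on C6.

Which bonds have to change? C5-O1 forms. C6-O1 drops to a single bond, and C9-C5 drops to a single bond as well, while the bond between the ring nitrogen and C9 rises to a double bond. The reacting atoms at the transition state form a ring of five atoms. Three questions remain open. How high is the barrier? Where on the path does the transition state lie? How far has the new bond to oxygen come at each place we stop?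

Two conventions are needed to read what comes. On the bonding side, bond orders are Wiberg bond orders in the IAO basis and charges are IAO charges. On the energy side, what follows is electronic energy at B3LYP-D3(BJ)/def2-SVP in the gas phase wherever nothing else is named, with each barrier counted from the minimum at the reactant end of the path.

What is the distance between O1 and C5 at the start of the stretch, and what does the molecule cost there? In the calculation, at 2% of the stretch of the path in which the bonds change the electronic energy at B3LYP-D3(BJ)/def2-SVP in the gas phase is 11.2 kcal/mol above the minimum at the reactant end of the path, with C5-O1 at 2.26 Å (bond order 0.08).

Does the path pause anywhere between chain and ring? As computed, the path runs in one stage.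

The next thing to watch is the bond order of the new bond, and the place at which it passes its midpoint. Followed along the path, C5-O1 is half changed at 53% of the stretch of the path in which the bonds change.

Where is the saddle point? The calculation finds that the transition state lies at 62% of that stretch. As a verdict on its place, judged by how far the bond changes have come, the transition state is late.

How high is the top? The path's own level gives a barrier of 35.2 kcal/mol in electronic energy above the minimum at the reactant end of the path at B3LYP-D3(BJ)/def2-SVP in the gas phase. A single-point energy on the same geometries yields a barrier of 35.5 kcal/mol in electronic energy above the minimum at the reactant end of the path at ωB97M-V/def2-TZVP//B3LYP-D3(BJ)/def2-SVP in the gas phase.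

One stop is left, beyond the saddle point, where the ring oxygen and C5 are the atoms to look at again. On the product side, at 76% of the stretch of the path in which the bonds change the electronic energy at B3LYP-D3(BJ)/def2-SVP in the gas phase is 33.7 kcal/mol above the minimum at the reactant end of the path, with C5-O1 at 1.52 Å (bond order 0.81).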